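`C[CH2:3]C[C@H:5](C)[O:1]N>>C[C@@H:3]1C[C@@H:5]1C.N[OH:1]` The bonds that change can be read off the drawn structures. The reactant is an open pentane chain whose second carbon carries an aminooxy group; the products are a dimethylcyclopropane and hydroxylamine. C5-C3 forms and O1-H3 forms, while C3-H3 breaks and C5-O1 breaks, within a ring of four reacting atoms. For the far side of the step, the product end of the path is one complex in which the product molecules lie side by side.

In the order reactant end of the path, transition state, product end, the bonds that change have these Wiberg orders (IAO basis, at B3LYP-D3(BJ)/def2-SVP): C5-C3 0.00, 0.29, 0.95; O1-H3 0.00, 0.32, 0.84; C3-H3 0.95, 0.54, 0.01; C5-O1 0.94, 0.21, 0.00. C5-O1 is the link between the stereocentre of the chain and the oxygen of the aminooxy group, and C5-C3 is the new edge of the three-membered carbon ring; among the bonds that form or break the one furthest along at the transition state is C5-O1, which breaks, at 77% of its change in bond order; the one least far along is C5-C3, which forms, at 30%. Over the bonds that form or break (C5-C3, O1-H3, C3-H3 and C5-O1) the synchronicity at the transition state comes to 0.79; at 1 all of them would have gone through the same share of their change in bond order.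

Atom by atom, the IAO charge, at B3LYP-D3(BJ)/def2-SVP, in e at the reactant end of the path, the transition state, the product end: C3 -0.22, -0.26, -0.12; H3 0.11, 0.23, 0.36; O1 -0.34, -0.56, -0.47; C5 0.12, 0.06, -0.12. O1 is the oxygen that sits between the amino nitrogen and the chain in the reactant and bears a hydrogen in hydroxylamine, and in the calculation the largest shift toward negative charge among the named atoms on the way to the transition state is O1's: 0.22 e. H3 is a hydrogen of the methylene group two carbons along the chain from the oxygen-bearing carbon, and it ends on the oxygen of hydroxylamine; on the way to the transition state H3 has become more positive by 0.12 e: the largest such shift among the named atoms. The Wiberg orders of an atom's own changing bonds, summed at the reactant end of the path, then at the transition state, then at the product end: O1 (O1-H3 and C5-O1): 0.94, 0.53, 0.84, with its lowest value at the transition state; H3 (O1-H3 and C3-H3): 0.95, 0.86, 0.85, with a value at the transition state that is neither its lowest nor its highest by as much as 0.10.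

For the passage of the aminooxy-substituted chain over this four-membered arrangement of reacting atoms, the computed path shows an 89.9 kcal/mol barrier in electronic energy above the minimum at the reactant end of the path at ωB97M-V/def2-TZVP//B3LYP-D3(BJ)/def2-SVP in the gas phase.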